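I start with what the forecaster could see: the drawn structures, the list of bonds that change, the method and the medium. It could see no energy, no length, no bond order. Let me stand where it stood.

The reactant is `CCC(=O)C(C)(C)N`. The products are `C=C(C)N` and `CCC=O`. With labels the step is `CC[C:9](=O)[C:2](C)(N)[CH3:4]>>C[C:2](N)=[CH2:4].CC[CH:9]=O`. I read the bonds off. H4 sits on the methyl carbon C4. C4 is bonded to C2, the carbon that carries the amino group. C2 is bonded to the carbonyl carbon C9. C4-H4 breaks. C9-H4 forms. C2-C9 breaks. C2-C4 rises to a double bond. The reacting atoms C4, H4, C9 and C2 make a ring of four at the transition state. That much is plain from the drawing.

Now the forecaster's line of thought. The forecaster reasoned that a hydrogen crossing inside so small a ring would have poor orbital overlap. It reasoned that the intrinsic cost should therefore be high although only ordinary single bonds are made and broken. The forecaster thought that the amino group on C2 would feed the developing double bond and ease the stretching of C2-C9. It expected H4 to travel in a hydride-like way to C9, helped by the nitrogen lone pair. The forecaster judged that the ring geometry would still outweigh this help, and it guessed its barrier on that footing. For the geometry, it expected C2-C9 to be stretched past its resting length. It expected C9-H4 to be still longer than a normal bond of its kind, with H4 roughly midway between C4 and C9. The forecaster reasoned that the step would cost energy overall and that the bonds would be substantially broken. Its guess for the look of the transition state was central.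

Now the calculation. I take geometry before energy. I begin with the bond to the migrating hydrogen, and the optimised saddle point has C9-H4 measuring 1.27 Å at the transition state. On that distance, the forecast of 1.40 Å for C9-H4 was 0.13 Å too long, which counts as a hit. For reference on the other side of H4, C9-H4 at the transition state, 1.27 Å, is shorter than C4-H4, 1.56 Å.

Next, the carbon-carbon bond that goes. It starts with C2-C9 measuring 1.55 Å at the reactant end of the path, and the saddle point shows C2-C9 measuring 1.87 Å at the transition state. The forecast of 2.20 Å for C2-C9 was 0.33 Å too long.

Now the height. A word on conventions: barriers are counted from the minimum at the reactant end of the path; unless something else is named they are given in electronic energy, in the gas phase, at ωB97M-V/def2-TZVP//B3LYP-D3(BJ)/def2-SVP. The climb comes out as a barrier of 84.5 kcal/mol in electronic energy above the minimum at the reactant end of the path at ωB97M-V/def2-TZVP//B3LYP-D3(BJ)/def2-SVP in the gas phase. Set against that number, the blind forecast of 65.0 kcal/mol for the barrier in electronic energy above the minimum at the reactant end of the path at ωB97M-V/def2-TZVP//B3LYP-D3(BJ)/def2-SVP in the gas phase was 19.5 kcal/mol too low.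

What remains is how far the bonds have come. The bookkeeping needs a definition: charges are IAO charges and bond orders are Wiberg bond orders in the IAO basis, at B3LYP-D3(BJ)/def2-SVP. For the hydrogen's old bond, C4-H4 has covered 71% of the way to its product bond order at the transition state. For its new bond, C9-H4 has covered 62% of the way to its product bond order. For the carbon-carbon bond, C2-C9 has covered 44% of the way to its product bond order. Over all three, on average the three forming and breaking bonds stand at 59% of their change in bond order. As to where the saddle point lies along the path, the blind forecast that the transition state would be central holds: this is a central transition state.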